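The forecaster had the two drawn structures, the bonds that change, and the kind of number wanted. It had no geometry, no energy and no bond order from any calculation.

The reactant is `C=[C:7]=[N+:2]([O-:6])[C:4](N)=O`. N2 carries a formal positive charge and O6 a formal negative one. C7 sits in the middle of a cumulated chain, double-bonded to a methylene end on one side and to N2 on the other. The carbamoyl carbon C4 hangs on N2. In the product `C=[C:7]([C:4](N)=O)[N:2]=[O:6]` that carbamoyl group stands on C7, and the formal charges are gone. So C4-N2 breaks and C4-C7 forms. C7-N2 drops to a single bond, and N2-O6 rises to a double bond. C4, N2 and C7 make a ring of three atoms at the transition state.

The forecaster reasoned that wiping out the charge separation should make the step run considerably downhill. It thought that an acyl-type carbon with an amino group should migrate well, since the bridging carbon would be stabilised in the small ring. The forecaster held that the cumulated reactant would already lean toward the bridge. From these points it expected a barrier of moderate height. For the geometry, the forecaster pictured C4 roughly midway between N2 and C7. The breaking bond was expected to be stretched somewhat past a normal single bond, and the forming bond was expected to be still clearly long. The guess for the place of the transition state was central.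

Now the geometry from the calculation. C4 starts on nitrogen with a C4-N2 distance of 1.54 Å at the reactant end of the path, and it finishes on carbon with a C4-C7 distance of 1.53 Å at the product end of the path. The saddle point shows lengths of 2.14 Å for C4-C7 and 2.08 Å for C4-N2 at the transition state. It carries a single imaginary frequency of 526i cm-1.

How far has each bond changed there? A word on terms: by bond order is meant the Wiberg bond order in the IAO basis, by charge the IAO charge, at B3LYP-D3(BJ)/def2-SVP. The calculation gives a C4-N2 bond order of 0.23 at the transition state and a C4-C7 bond order of 0.27. In terms of progress, C4-N2 has covered 71% of the way to its product bond order, while C4-C7 has covered 28% of the way to its product bond order. As for the sequence, along the path C4-C7 lags behind C4-N2, and along the path the bonds change in one stage. The calculation also finds that on average the two forming and breaking bonds stand at 50% of their change in bond order at the transition state.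

What does it cost to hold the carbamoyl group between its two anchors? On the convention: what follows is electronic energy at ωB97M-V/def2-TZVP on geometries from B3LYP-D3(BJ)/def2-SVP in the gas phase wherever nothing else is named, with each barrier counted from the minimum at the reactant end of the path. The calculation gives a 40.2 kcal/mol barrier in electronic energy above the minimum at the reactant end of the path at ωB97M-V/def2-TZVP//B3LYP-D3(BJ)/def2-SVP in the gas phase. For the whole step it gives a reaction energy of -19.3 kcal/mol in electronic energy between the minima at the two ends of the path at ωB97M-V/def2-TZVP//B3LYP-D3(BJ)/def2-SVP in the gas phase.

That leaves the guesses, one at a time. On the new bond to carbon: the blind forecast of 1.95 Å for C4-C7 at the transition state came out 0.19 Å too short. On the bond to nitrogen: the forecast of 1.65 Å for C4-N2 came out 0.43 Å too short. On the place of the saddle point: the blind forecast that the transition state would be central holds: the saddle point is central. On the height of the climb: the blind forecast of 22.0 kcal/mol for the barrier in electronic energy above the minimum at the reactant end of the path at ωB97M-V/def2-TZVP//B3LYP-D3(BJ)/def2-SVP in the gas phase came out 18.2 kcal/mol too low.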